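Bonds to make and break in `C/[N:1]=[N+:3](\C)[N-:2]C(=O)C(F)(F)F.N#C[C:4](C#N)=[CH2:5]>>C[N:1]1[N:3](C)[N:2](C(=O)C(F)(F)F)[CH2:5][C:4]1(C#N)C#N`: N1-C4 and N2-C5 are the two new ones, and no atom leaves either molecule. As drawn, from left to right, this step is a 1,3-dipolar cycloaddition of an azimine to an alkene. On the left stands the azimine `C/[N:1]=[N+:3](\C)[N-:2]C(=O)C(F)(F)F`, an open chain of three nitrogens with N3 in the middle, N1 at one end and N2 at the other. N1 and N3 each carry one methyl group. N2 carries the acyl group, a carbonyl whose carbon is bonded to a trifluoromethyl group. Formal charges in the chain: plus on N3, minus on N2. Its partner is the alkene `[CH2:5]=[C:4](C#N)C#N`, with both cyano groups on C4 and two hydrogens on C5, a methylene end. The drawn double bonds are what give way: N1-N3 drops to a single bond, and C4-C5 drops to a single bond. On the right stands `C[N:3]1[N:2](C(=O)C(F)(F)F)[CH2:5][C:4](C#N)(C#N)[N:1]1C`, one molecule with zero formal charge on every atom and a five-membered ring, running N1, N3, N2, C5, C4 and back to N1: three nitrogens in a row, then two carbons. C4 has three neighbours on the left and four on the right: N1, C5 and the two cyano carbons. N1 has two neighbours in the azimine and three in the ring. N2 has two neighbours in the azimine and three in the ring as well, with C5 as the new one. Reaction energies are differences between the separate, relaxed molecules of the two sides; both levels are run on one set of geometries, from B3LYP-D3(BJ)/def2-SVP; all energies are electronic energies in the gas phase. This step's reaction energy reads -34.6 kcal/mol at B3LYP-D3(BJ)/def2-SVP and -24.3 kcal/mol at B3LYP-D3(BJ)/def2-TZVP, a shift of +10.3 kcal/mol. Within the class, over 232 counted steps, the same change of level shifts the reaction energy by +10.0 kcal/mol in the median, by +8.5 kcal/mol to +11.5 kcal/mol in eight of ten; among those counted, this step lies inside that span. As to a further step of the class, add 10.0 kcal/mol to its reaction energy at B3LYP-D3(BJ)/def2-SVP to estimate the one at B3LYP-D3(BJ)/def2-TZVP, allowing 1.5 kcal/mol, that span's farthest reach from its median; it is the shift's spread that the margin measures: how near either level comes to the true value is another matter. For this step the rule yields -34.6 kcal/mol plus 10.0 kcal/mol, that is -24.6 kcal/mol; the value computed at B3LYP-D3(BJ)/def2-TZVP is -24.3 kcal/mol; the difference, 0.3 kcal/mol, is inside the margin. On the same geometries the more reliable ωB97M-V/def2-TZVP gives this step a reaction energy of -36.8 kcal/mol.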